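The ring of reacting atoms at the saddle point of `C/[CH:5]=[N+:3](/N)[CH2-:8].C[CH3:7]>>C[CH2:5][N:3](N)[CH2:8][CH2:7]C` has five members: N3, C8, C7, H7 and C5. The steps of one class all share one pattern of changing bonds between the same elements; in this step a carbon-carbon bond forms, a carbon-hydrogen bond forms, a carbon-hydrogen bond breaks and a carbon-nitrogen double bond becomes a single bond; the members are steps that start from two molecules, taken from a public data set and computed anew. Of a structure only the changing bonds, and which of them have an atom in common, decide on membership; 10 non-hydrogen atoms is the largest member's size.

What are the two molecules? In `C/[CH:5]=[N+:3](/N)[CH2-:8]` the atoms C5, N3 and C8 stand in a row. C5 carries a methyl group and one hydrogen, and it is double-bonded to N3. N3 bears an amino group and a positive formal charge. C8 is a methylene end with a negative formal charge, single-bonded to N3. The partner `C[CH3:7]` is ethane, where C7 carries a methyl group, two hydrogens and H7.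

Which bonds change between them? C8-C7 forms, a new carbon-carbon bond between the methylene end and ethane. C7-H7 breaks, and C5-H7 forms at the opposite end of the row. C5-N3 drops to a single bond.

What does the product bear? In `C[CH2:7][CH2:8][N:3](N)[CH2:5]C` the formal charges are gone. N3 now bears the amino group, an ethyl group attached through C5 and a propyl group attached through C8. C5 bears two hydrogens, one of them the former H7.

B3LYP-D3(BJ)/def2-SVP for energies, geometries and harmonic frequencies alike, ideal gases at 298.15 K and 1 atm each; in this class two molecules meet at the saddle point, and barriers count from the separated molecules. Zero-point energy, thermal enthalpy and entropy all change on the way up; the first two changes, and minus the temperature times the third, make the electronic barrier a free energy of activation. This step's barrier: 35.7 kcal/mol in electronic energy, 45.2 kcal/mol in free energy; the correction is +9.5 kcal/mol. By itself the entropy term is +10.7 kcal/mol: two molecules that moved freely are one unit at the saddle point, and that motion is now vibration. In the 64 steps counted for this class the median correction is +9.7 kcal/mol, four in five from +8.0 kcal/mol to +11.4 kcal/mol; this step's correction lies inside that range. With only the electronic barrier of a further step in hand: add 9.7 kcal/mol, keep 1.7 kcal/mol as margin; at least four of five counted steps lay inside. Checked on this step itself: 45.4 kcal/mol from the rule, 45.2 kcal/mol from the calculation, a distance of 0.2 kcal/mol, inside the margin.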